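`CC[C:1](C)=[N+:5]=[N-:4].CCOC(=O)C[C:2]#[CH:7]>>CCOC(=O)C[C:2]1=[CH:7][C@@:1](C)(CC)[N:5]=[N:4]1`

`CC[C:1](C)=[N+:5]=[N-:4].COC(=O)CC[C:2]#[CH:7]>>CC[C@@:1]1(C)[N:5]=[N:4][C:2](CCC(=O)OC)=[CH:7]1`

Taken from left to right as drawn, each of the two reactions is a 1,3-dipolar cycloaddition of a diazo compound to an alkyne.

The single change between the two: the group on the methylene carbon attached to C2, which is ethoxycarbonyl in the ethoxycarbonyl member and (methoxycarbonyl)methyl in the (methoxycarbonyl)methyl member. Left-hand side, both members: two separate molecules. One is the diazo compound, with C1 carrying a methyl and an ethyl group and bonded to N5, and N5 bonded to the terminal N4. The other is the alkyne, with C2 triple-bonded to C7 and a hydrogen on C7. Right-hand side, both members: one molecule, built on a five-membered ring of C1, N5, N4, C2 and C7. The new bonds are C1-C7 and N4-C2, and these two close the ring. C1-N5 drops to a single bond, and C7-C2 drops to a double bond. No bond is gone outright: every pair of atoms bonded on the left stays bonded on the right. Now the position of the changed group, for later: on the left it hangs on the methylene of the alkyne, on the right on the same methylene, now attached to the ring. On both sides that methylene stands between the group and C2, so the group is one carbon away from C2.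

Both reaction energies are defined alike: the difference between the separate, relaxed molecules of the two sides, with the left-hand side subtracted; neither the kind of energy nor the medium changes: each number is an electronic reaction energy in the gas phase; lower means more negative or less positive, and a lower member is named only where the two differ by more than 1.0 kcal/mol; structures are not part of the comparison: reactants and products are those optimised at B3LYP-D3(BJ)/def2-SVP for both levels.

At M06-2X/def2-TZVP, -57.5 kcal/mol is computed as the reaction energy of the ethoxycarbonyl member, -54.6 kcal/mol as that of the (methoxycarbonyl)methyl member: the ethoxycarbonyl member is lower in reaction energy by 2.9 kcal/mol.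

The ethoxycarbonyl member has a reaction energy of -62.9 kcal/mol at ωB97M-V/def2-TZVP, the (methoxycarbonyl)methyl member one of -60.4 kcal/mol; the ethoxycarbonyl member's reaction energy is the lower of the two, by 2.5 kcal/mol.

The difference, the (methoxycarbonyl)methyl member's reaction energy less the ethoxycarbonyl member's, is itself a reaction energy: that of a formal exchange, the (methoxycarbonyl)methyl member's reaction run forwards and the ethoxycarbonyl member's run backwards.

Putting ωB97M-V/def2-TZVP in place of M06-2X/def2-TZVP shifts the ethoxycarbonyl member's reaction energy by -5.4 kcal/mol and the (methoxycarbonyl)methyl member's by -5.8 kcal/mol: the difference goes from +2.9 kcal/mol to +2.5 kcal/mol, a change of 0.4 kcal/mol.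

For this class the count runs over 566 pairs, which draw on 491 reactions: this change of level shifts a reaction energy by 5.2 kcal/mol and the difference within a pair by 0.4 kcal/mol, median sizes; in eight pairs out of ten the difference changes by at most 0.7 kcal/mol; for the 446 pairs that can be ranked at M06-2X/def2-TZVP, the ranking at ωB97M-V/def2-TZVP is the same in 436, reversed in none and too close to call in 10; the pairs counted for the class include this pair.

On a further pair from this class, no correction is applied: the difference at M06-2X/def2-TZVP is taken over at ωB97M-V/def2-TZVP, and eight times out of ten that misses by 0.7 kcal/mol or less; of the 446 ranked pairs the ranking survives in 436; a difference changes by 0.4 kcal/mol in the median, a reaction energy on its own shifts by 5.2 kcal/mol: at least twice as much; whether either level is right in itself, these counts do not say.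

In this pair the difference changes by 0.4 kcal/mol, within the rule's 0.7 kcal/mol; and the ethoxycarbonyl member keeps the lower reaction energy from M06-2X/def2-TZVP to ωB97M-V/def2-TZVP.

How often such an estimate holds was counted on some computed cases of the class; for further cases it may hold less often.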